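`C[S@@+:7]([CH2-:4])[CH2:2][CH2:3]CC#N`

Let us start with what has to be made and broken. H3-C4 forms, H3-C3 breaks, and C2-S7 breaks. On the board the step as drawn is `C[S@@+:7]([CH2-:4])[CH2:2][CH2:3]CC#N>>C[S:7][CH3:4].N#CC[CH:3]=[CH2:2]`. As drawn, from left to right, this step is an alpha',beta elimination of a free sulfonium ylide over five centres, the ylide carbon taking the beta hydrogen, giving an alkene and a sulfide.

The reactant `C[S@@+:7]([CH2-:4])[CH2:2][CH2:3]CC#N` carries a formal positive charge on S7 and a formal negative charge on C4, its neighbour. S7 holds three carbons: C4, a methyl group and C2. From C2 the chain runs on to C3, and C3 holds H3 and the methylene that bears the cyano group. H3 has to pass from C3 to C4. The reacting atoms at the transition state form a ring of five atoms: H3, C4, S7, C2 and C3.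

Two molecules leave this step. C4 takes up H3 and becomes a methyl group, so the sulfide `C[S:7][CH3:4]` holds two methyl groups on S7, and S7 has no formal charge left. C3-C2 rises to a double bond in the alkene `C=CCC#N`. The cyano group and its methylene stand outside the bonds on our list, and they appear in that alkene as drawn in the reactant.

We want to follow these bonds by number, along the path from the reactant end to the product end. By bond order is meant the Wiberg bond order in the IAO basis, by charge the IAO charge. Unless something else is named, an energy here is an electronic energy at B3LYP-D3(BJ)/def2-SVP in the gas phase, and a barrier is counted from the minimum at the reactant end of the path.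

Three bonds are on our list, and H3 belongs to two of them. Let us look at the two bonds of H3, to C3 and to C4, and at C2-S7. 25% into the stretch of the path in which the bonds change, the electronic energy at B3LYP-D3(BJ)/def2-SVP in the gas phase stands at 5.3 kcal/mol above the minimum at the reactant end of the path; H3-C4 is 1.84 Å long (bond order 0.18), H3-C3 is 1.16 Å long (0.76), C2-S7 is 2.26 Å long (0.51).

Where does the transition state lie on this stretch? The transition state comes at 35% of the stretch of the path in which the bonds change. How high does it stand? The calculation puts the climb at a 6.3 kcal/mol barrier in electronic energy above the minimum at the reactant end of the path at B3LYP-D3(BJ)/def2-SVP in the gas phase. Beside it stands a 13.8 kcal/mol barrier in electronic energy above the minimum at the reactant end of the path at ωB97M-V/def2-TZVP//B3LYP-D3(BJ)/def2-SVP in the gas phase.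

How far have the three forming and breaking bonds come at that point? The three forming and breaking bonds have made 31% of their change in bond order at the transition state, on average: by that measure (under 40% early, over 60% late) it is early; where it lies on the way, in per cent of the stretch, is another measure. And what of H3-C3 against H3-C4 there? H3-C3 and H3-C4 are about equally far along at the transition state.

Does H3-C3 move with H3-C4 and with C2-S7, or do they change one after the other? Along the path H3-C3 and H3-C4 change together, and along the path H3-C3 and C2-S7 change together. Along the path the bonds change in one stage.

Now we take H3-C4, H3-C3 and C2-S7 once more. 96% into the stretch of the path in which the bonds change, the electronic energy at B3LYP-D3(BJ)/def2-SVP in the gas phase stands at 27.2 kcal/mol below the minimum at the reactant end of the path; H3-C4 is 1.10 Å long (bond order 0.93), H3-C3 is 2.21 Å long (0.03), C2-S7 is 2.73 Å long (0.09). At 96% of that stretch the path is not yet at its end: the energy there lies 10.2 kcal/mol above the minimum at the product end of the path. The step comes out with a -37.4 kcal/mol reaction energy in electronic energy between the minima at the two ends of the path at B3LYP-D3(BJ)/def2-SVP in the gas phase.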